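Start with the ring of five atoms in which the bonds change, and collect its members from the two molecules. From `CC[C:6](C)=[N+:3]=[N-:9]` come C6, which carries the ethyl and the methyl group, and the nitrogens N3 and N9. From `COC(=O)OC[C:7]#[CH:1]` come C7, which carries the side chain, and C1, the end of the triple bond with its hydrogen. C6 and N9 each need a new partner, and the triple bond offers two carbons. Which carbon goes to which end? You can draw both answers.

One path, `CC[C:6](C)=[N+:3]=[N-:9].COC(=O)OC[C:7]#[CH:1]>>CC[C@:6]1(C)[N:3]=[N:9][C:7](COC(=O)OC)=[CH:1]1`, forms C6-C1 and N9-C7, and its product is `CC[C@@]1(C)C=C(COC(=O)OC)N=N1`. Its name is the substituted carbon at nitrogen path. The rival, `CC[C:6](C)=[N+:3]=[N-:9].COC(=O)OC[C:7]#[CH:1]>>CC[C@@:6]1(C)[N:3]=[N:9][CH:1]=[C:7]1COC(=O)OC`, forms C6-C7 and N9-C1, and its product is `CC[C@@:6]1(C)[N:3]=[N:9][CH:1]=[C:7]1COC(=O)OC`. Its name is the substituted carbon at carbon path. In both, as drawn, C6-N3 drops to a single bond, and the triple bond between C1 and C7 becomes a double bond. Each drawn product holds a ring of five atoms, with N3 and N9 still bonded to each other. The two differ in where the side chain stands: on the ring carbon bonded to N9 in one, on the ring carbon bonded to C6 in the other.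

You have three things to ask. How far have the new bonds come at each transition state? How high is each barrier? And how evenly does each pair of new bonds share the work?

Take the bonds. Here, bond orders are Wiberg bond orders in the IAO basis, at B3LYP-D3(BJ)/def2-SVP. Begin with the ring that joins C7 to N9: C6-C1 stands at 29% of its change in bond order at the transition state of the substituted carbon at nitrogen path, and N9-C7 stands at 19% of its change in bond order. The two forming bonds have made 24% of their change in bond order on average. Now the rival ring, which joins C7 to C6: C6-C7 stands at 26% of its change in bond order at the transition state of the substituted carbon at carbon path, and N9-C1 stands at 23% of its change in bond order. The two forming bonds have made 25% of their change in bond order on average.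

How high are these two saddle points? For the energies, the setting, unless another is named: electronic energy, ωB97M-V/def2-TZVP//B3LYP-D3(BJ)/def2-SVP, the gas phase, with a barrier measured from the separated molecules. Both paths start from the same two molecules. Each now comes to its barrier: from the substituted carbon at nitrogen path to the substituted carbon at carbon path the barrier in electronic energy above the separated molecules at ωB97M-V/def2-TZVP//B3LYP-D3(BJ)/def2-SVP in the gas phase goes up by 1.4 kcal/mol, from 7.9 kcal/mol to 9.3 kcal/mol. Between the two, then, the substituted carbon at nitrogen path is favoured over the substituted carbon at carbon path, of the paths computed.

What sets the two transition states apart? Take their place on the path. The transition state is early in both paths, and the mean share of their change in bond order that the two forming bonds have made at the transition state of the substituted carbon at nitrogen path, 24%, and that at the transition state of the substituted carbon at carbon path, 25%, are about the same. And the balance between the two new bonds of each ring? The synchronicity at the transition state of the substituted carbon at nitrogen path, 0.79, is smaller than that at the transition state of the substituted carbon at carbon path, 0.95. Now the pair in the rival ring: C6-C7 and N9-C1 are about equally far along at the transition state of the substituted carbon at carbon path.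

What about the products? The reaction energy in electronic energy between the separate, relaxed molecules of the two sides at ωB97M-V/def2-TZVP//B3LYP-D3(BJ)/def2-SVP in the gas phase on the substituted carbon at nitrogen path, -63.6 kcal/mol, and that on the substituted carbon at carbon path, -63.5 kcal/mol, are about the same. And the barriers at the level of the geometries? The barrier in electronic energy above the separated molecules at B3LYP-D3(BJ)/def2-SVP in the gas phase on the substituted carbon at nitrogen path, 4.7 kcal/mol, and that on the substituted carbon at carbon path, 5.6 kcal/mol, are about the same.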